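What can be read off the drawing alone? The trifluoromethyl member is `COc1cccc([CH:4]=[CH2:3])c1.FC(F)(F)[C:9](=[O:2])[O:8][OH:5]>>COc1cccc([C@H:4]2[CH2:3][O:5]2)c1.FC(F)(F)[C:9]([OH:2])=[O:8]`: the alkene `[CH2:3]=[CH:4]c1cccc(OC)c1` meets the partner `[O:2]=[C:9]([O:8][OH:5])C(F)(F)F`. The methyl member has the same alkene and the partner `C[C:9](=[O:2])[O:8][OH:5]`. The one change is the group on C9. C9 carries O2 and O8, and the chain runs on from O8 to O5 and H5. As drawn, C3-O5, C4-O5 and H5-O2 form, while O5-H5 and O5-O8 break. The varied group therefore sits next to the atoms that react, on the carbon that joins O2 and O8.

What should such a change do? The forecaster reasoned that the trifluoromethyl group would draw electron density strongly away from the carbonyl and the adjacent peroxide bond. It reasoned that the orbital accepting electrons from the alkene would then lie lower and that the departing carboxylate would be a far better leaving group. It mistakenly thought that O2 would also be a stronger acceptor for H5, though the trifluoromethyl group makes that oxygen less basic and so a weaker acceptor. The methyl group was thought to push electrons mildly toward the carbonyl. The forecaster expected the trifluoromethyl member to have the lower barrier. It expected a definite gap between the two barriers.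

What follows is electronic energy at ωB97M-V/def2-TZVP on geometries from B3LYP-D3(BJ)/def2-SVP in the gas phase, with each barrier counted from the separated molecules, wherever nothing else is named. Now the direction. The blind forecast that the trifluoromethyl member would have the lower barrier holds: the barrier in electronic energy above the separated molecules at ωB97M-V/def2-TZVP//B3LYP-D3(BJ)/def2-SVP in the gas phase for the trifluoromethyl member, 15.7 kcal/mol, is lower than that for the methyl member, 23.0 kcal/mol. How far apart do the two lie? In the calculation, the barrier in electronic energy above the separated molecules at ωB97M-V/def2-TZVP//B3LYP-D3(BJ)/def2-SVP in the gas phase of the methyl member lies 7.3 kcal/mol above that of the trifluoromethyl member. The blind forecast of 5.0 kcal/mol for the gap by which the trifluoromethyl member would lie below the other, both barriers taken in electronic energy above the separated molecules at ωB97M-V/def2-TZVP//B3LYP-D3(BJ)/def2-SVP in the gas phase, came out 2.3 kcal/mol too small.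

A barrier says nothing yet about the atoms, and what has to be known next is the shape of each saddle point. Charges are IAO charges and bond orders are Wiberg bond orders in the IAO basis, at B3LYP-D3(BJ)/def2-SVP. The group stands beside O8, and O8 holds the breaking peroxide bond. How long is O5-O8 in each member? O5-O8 at the transition state of the trifluoromethyl member, 1.77 Å, is shorter than that bond at the transition state of the methyl member, 1.82 Å. What of the hydrogen on its way to O2? H5-O2 at the transition state of the methyl member, 1.72 Å, is shorter than that bond at the transition state of the trifluoromethyl member, 1.84 Å. And the atoms of the alkene, with the oxygen they receive? The two members are about the same in the O5-H5 distance, the charge on C3, the charge on C4, the charge on O5 and the charge on H5, all at the transition state.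

The two bonds to the alkene carbons still have to be measured. C3-O5 at the transition state of the trifluoromethyl member, 2.05 Å, is longer than that bond at the transition state of the methyl member, 1.95 Å. C4-O5 at the transition state of the trifluoromethyl member, 2.44 Å, is longer than that bond at the transition state of the methyl member, 2.38 Å. How evenly do these two come in within each member? C3-O5 is further along than C4-O5 at the transition state of the trifluoromethyl member, and at the transition state of the methyl member, C4-O5 is less advanced than C3-O5. How does the breaking peroxide bond stand against the forming bond to H5? O5-O8 is further along than H5-O2 at the transition state of the trifluoromethyl member, and at the transition state of the methyl member, H5-O2 is less advanced than O5-O8. Where on the path do the two saddle points stand? The transition state is early in both members.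

And where does the step end? On the computed path, the reaction energy in electronic energy between the separate, relaxed molecules of the two sides at ωB97M-V/def2-TZVP//B3LYP-D3(BJ)/def2-SVP in the gas phase for the trifluoromethyl member, -52.5 kcal/mol, is lower than that for the methyl member, -49.1 kcal/mol.

One question remains, on the charges of the oxygens bonded to C9. The charge on O8 at the transition state of the trifluoromethyl member, -0.28 e, is more positive than that at the transition state of the methyl member, -0.32 e. The charge on O2 at the transition state of the methyl member, -0.53 e, is more negative than that at the transition state of the trifluoromethyl member, -0.48 e. Does the charge on O2 at the transition state go along with the barrier in this pair?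

In this pair the lower barrier in electronic energy above the separated molecules at ωB97M-V/def2-TZVP//B3LYP-D3(BJ)/def2-SVP in the gas phase goes with the less negative charge on O2 at the transition state.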